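Two bonds have to break in `CC[C:4]1(CC)[CH:7]=[CH:9][CH:5]=[CH:2][CH2:8][S:6]1(=O)=O>>CC[C:4](CC)=[CH:7]/[CH:9]=[CH:5]\[CH:2]=[CH2:8].O=[S:6]=O`: C4-S6 and C8-S6. The step drawn here, read from left to right, is a cheletropic loss of sulfur dioxide from a 2,7-dihydrothiepine 1,1-dioxide to a hexa-1,3,5-triene whose middle double bond is cis along the chain. The reactant is a seven-membered ring of six carbons and one sulfur. S6 carries two doubly bonded oxygens and is joined in the ring to C4 and C8. C4 is a quaternary carbon bearing two ethyl groups, and C8 is a methylene carbon with two hydrogens. Between them run C7, C9, C5 and C2, each bearing one hydrogen, with double bonds at C7-C9 and C5-C2 and a single bond at C9-C5. S6 leaves with its two oxygens as sulfur dioxide, and the ring opens to a chain. C7-C9 and C5-C2 each drop to a single bond, and C4-C7, C9-C5 and C2-C8 each rise to a double bond. In that chain C4 is a doubly bonded carbon bearing two ethyl groups at one end, and C8 is a terminal methylene at the other. Gas phase, electronic energies, barriers from the reactant at its lowest located minimum; the geometries come from B3LYP-D3(BJ)/def2-SVP. Between B3LYP/def2-SVP and B3LYP-D3(BJ)/def2-SVP this step's barrier moves by +2.0 kcal/mol: from 16.8 kcal/mol to 18.8 kcal/mol. That move has a median of +1.6 kcal/mol in its class (109 steps computed alike) and runs from +0.8 kcal/mol to +1.8 kcal/mol in eight of ten: this step lies over the upper end of that span. Take the barrier at B3LYP/def2-SVP of a next step computed alike and add the median of its class; the barrier at B3LYP-D3(BJ)/def2-SVP should lie within 0.8 kcal/mol of that: the sum lay that near in eight of ten or more of the steps counted. If nothing is added, this step's barrier at B3LYP/def2-SVP is 2.0 kcal/mol off the one at B3LYP-D3(BJ)/def2-SVP; with the median added the sum reads 18.4 kcal/mol and misses by 0.4 kcal/mol: within the allowance; the allowance is the longer of the span's two sides from the median, so a step beyond the end nearer the median can still lie within the allowance. This step is itself among the 109 steps counted. B3LYP-D3(BJ)/def2-SVP puts this step's barrier too low: on the same geometries ωB97M-V/def2-TZVP gives 34.6 kcal/mol.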